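`COC[C@H:5]1[O:4][O:1][O:3][C@@H:2]1C`

A methyl group sits on C2 and a methoxymethyl group on C5 in the reactant of `COC[C@H:5]1[O:4][O:1][O:3][C@@H:2]1C>>C/[CH:2]=[O+:3]/[O-:1].COC[CH:5]=[O:4]`. As drawn, from left to right, this step is a cycloreversion of a primary ozonide to a carbonyl oxide and a carbonyl compound. The reactant is a five-membered ring of C2, O3, O1, O4 and C5, in which the three oxygens form an unbroken chain and the two carbons are bonded to each other. C2 and C5 each carry one hydrogen, and both are drawn as stereocentres. C2-C5 breaks and O1-O4 breaks, which opens the ring into two molecules. In the same step, C2-O3 rises to a double bond and O4-C5 rises to a double bond. The carbonyl oxide `C/[CH:2]=[O+:3]/[O-:1]` contains C2, O3 and O1, with a formal positive charge on O3 and a formal negative charge on O1. The other product, `COC[CH:5]=[O:4]`, is methoxyacetaldehyde, with C5 as its aldehyde carbon and O4 as its carbonyl oxygen. Barriers are told in electronic energy, at B3LYP-D3(BJ)/def2-SVP; a solvent model enters by single points alone, on the geometries optimised in the gas phase; the zero of every barrier is the reactant at its lowest located minimum. For this step a barrier of 15.8 kcal/mol in the gas phase stands beside one of 13.0 kcal/mol in a conductor-like polarizable continuum model of acetonitrile, a shift of -2.8 kcal/mol with the change of medium. Among the steps counted for the class, 32 in all, the barrier shifts by a median of -3.1 kcal/mol, in eight of ten steps by -3.6 kcal/mol to -2.4 kcal/mol; this step is one of the counted; it lies within that span. With a further step of the class in view, take 3.1 kcal/mol off the value in the gas phase, and the result estimates that step's barrier in the conductor-like model of acetonitrile, in most cases within 0.7 kcal/mol (so far does the span reach from its median); the margin is on the shift alone, not on how true the continuum model is. Taking this step as the case, 15.8 kcal/mol less 3.1 kcal/mol is 12.7 kcal/mol; computed in the conductor-like model of acetonitrile, the barrier is 13.0 kcal/mol, and that leaves 0.3 kcal/mol, inside the margin; with nothing taken off the gap would be 2.8 kcal/mol.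

How often such an estimate holds was counted on some computed cases of the class; for further cases it may hold less often.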